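`CC(=O)[C:2]#[N+:8][O-:9].C1COC([C:1]#[N:7])O1`

C2-N7 and O9-C1 are the two bonds you have to make in `CC(=O)[C:2]#[N+:8][O-:9].C1COC([C:1]#[N:7])O1>>CC(=O)[c:2]1[n:8][o:9][c:1](C2OCCO2)[n:7]1`. The step drawn here, read from left to right, is a 1,3-dipolar cycloaddition of a nitrile oxide to a nitrile. What are the two molecules? One is a nitrile oxide: C2 is triply bonded to N8, N8 carries the formal positive charge, and O9, bonded to N8, carries the formal negative charge. C2 also bears an acetyl group. The other is a nitrile: C1 is triply bonded to N7, and C1 also bears a dioxolane ring, attached through the ring carbon that stands between the two ring oxygens. Which atoms meet? C2 of the nitrile oxide takes N7 of the nitrile, and O9 takes C1. And what has to break? As drawn, no pair of atoms comes apart: C2-N8 and N7-C1 are triple bonds on the left and ring bonds on the right. The product has a new five-membered ring of C2, N8, O9, C1 and N7, free of formal charges, with the acetyl group on C2 and the dioxolane ring on C1. The geometries come from B3LYP-D3(BJ)/def2-SVP; the barriers, electronic energies in the gas phase, count from the separated molecules. Between B3LYP/def2-SVP and B3LYP-D3(BJ)/def2-SVP this step's barrier moves by -5.1 kcal/mol: from 13.1 kcal/mol to 8.0 kcal/mol. The class's own record, 66 steps computed alike: a median move of -4.9 kcal/mol, eight of ten from -5.7 kcal/mol to -4.2 kcal/mol: this step lies inside that span. What carries over to a next step computed alike is the barrier at B3LYP/def2-SVP plus the class's median, with an allowance of 0.8 kcal/mol, as an estimate of the barrier at B3LYP-D3(BJ)/def2-SVP: it held in eight of ten or more of these steps. If nothing is added, this step's barrier at B3LYP/def2-SVP is 5.1 kcal/mol off the one at B3LYP-D3(BJ)/def2-SVP; once the median is added the distance is 0.2 kcal/mol (the sum: 8.2 kcal/mol): within the allowance. This step belongs to the 66 steps counted.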